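The forecaster thought of silicon and fluorine the moment the drawing went up. Let us put that drawing on the board and read it slowly: `CC(=O)c1ccc([C@@H:3]([F:8])[CH2:4][SiH3:1])cc1>>CC(=O)c1ccc([CH:3]=[CH2:4])cc1.[F:8][SiH3:1]`.

As drawn, from left to right, this step is a four-centre beta-elimination of a 2-substituted ethylsilane.

On the left, C3 carries F8 and the aryl ring with its para acetyl group. Its neighbour C4 is a methylene carbon that carries the silyl group, with Si1 at the centre of that group. On the right we find an alkene attached to the same ring and a separate small molecule in which Si1 is bonded to F8. In the drawing Si1-F8 forms, Si1-C4 breaks and C3-F8 breaks, and C4-C3 rises to a double bond.

Now let us follow the forecaster, who had these structures and nothing more. The forecaster pictured silicon bridging C4 and F8 at one moment. The forecaster reasoned that the silyl group on C4 would help positive character develop on C3, and that this would make stretching C3-F8 easier than in a plain alkyl fluoride. It reasoned that the aryl ring should spread that positive character as well. The para acetyl group should blunt this help somewhat, and the forecaster inferred a slightly greater barrier than in an unsubstituted phenyl case. The forecaster argued that fluorine would have to move from carbon to silicon over a short, bent path. That path should cost energy even with the strong silicon-fluorine bond pulling on the step. The forecaster judged the height of the barrier from these considerations.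

The forecaster expected C3-F8 to stretch well beyond its resting length, since fluorine would have to reach silicon while still partly bound to C3. Si1-C4 should lengthen moderately, since its cleavage would trail the fluorine transfer slightly. The forecaster concluded that the transition state would sit in the middle of the path.

Let us turn to the calculation and begin with the saddle point itself, which comes with a single imaginary frequency of 456i cm-1. Along that motion, C3-F8 makes up 62% of the stretching of the three forming and breaking bonds in the imaginary mode, and Si1-C4 makes up 16% of the stretching of the three forming and breaking bonds in the imaginary mode.

We take the carbon that bears fluorine to begin with. The path starts from a C3-F8 distance of 1.39 Å at the reactant end of the path, and the saddle point has a C3-F8 distance of 1.93 Å at the transition state. The forecast of 1.95 Å for C3-F8 came out 0.02 Å too long, which counts as a hit.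

Then we move across the board to the carbon that bears silicon. Here the path starts from an Si1-C4 distance of 1.90 Å at the reactant end of the path, and the saddle point has an Si1-C4 distance of 2.07 Å at the transition state. The forecast of 2.15 Å for Si1-C4 came out 0.08 Å too long, which counts as a hit.

The new contact between silicon and fluorine still has to be written up. The saddle point holds an Si1-F8 distance of 1.88 Å, and the far end of the path has an Si1-F8 distance of 1.64 Å at the product end of the path.

We need one convention before we count electrons: by bond order is meant the Wiberg bond order in the IAO basis, by charge the IAO charge, at B3LYP-D3(BJ)/def2-SVP. Fluorine carries F8 with a charge of -0.33 e at the reactant end of the path, then F8 with a charge of -0.51 e at the transition state. On silicon we write down Si1 with a charge of 0.62 e at the reactant end of the path, then Si1 with a charge of 0.78 e at the transition state.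

How far has each bond come at the saddle point? We write up a C3-F8 bond order of 0.30, an Si1-C4 bond order of 0.58 and an Si1-F8 bond order of 0.34, and the carbon-carbon link stands at a C4-C3 bond order of 1.28. C3-F8 has covered 66% of the way to its product bond order. Si1-C4 has covered 36% of the way to its product bond order. Si1-F8 has covered 49% of the way to its product bond order. On average the three forming and breaking bonds stand at 50% of their change in bond order. The blind forecast that the transition state would be central holds: the transition state is central.

The last thing on our board is the height of the climb, and it needs its own convention: unless something else is named, an energy here is an electronic energy at ωB97M-V/def2-TZVP on geometries from B3LYP-D3(BJ)/def2-SVP in the gas phase and a barrier is counted from the reactant at its lowest located minimum. For this step the calculation arrives at a barrier of 30.4 kcal/mol in electronic energy above the reactant at its lowest located minimum at ωB97M-V/def2-TZVP//B3LYP-D3(BJ)/def2-SVP in the gas phase. The blind forecast of 33.0 kcal/mol for the barrier in electronic energy above the reactant at its lowest located minimum at ωB97M-V/def2-TZVP//B3LYP-D3(BJ)/def2-SVP in the gas phase came out 2.6 kcal/mol too high.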